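The bonds that have to be made and broken are named by the atom labels of the reaction as drawn: `[CH2:4]=[O+:1][O-:7].CC(C)/[CH:5]=[CH:8]/[N+](=O)[O-]>>CC(C)[C@@H:5]1[CH2:4][O:1][O:7][C@H:8]1[N+](=O)[O-]`. As drawn, from left to right, this step is a 1,3-dipolar cycloaddition of a carbonyl oxide to an alkene.

C4-C5 is one new bond and O7-C8 is the other, and each joins an atom of one reactant to an atom of the other. The carbonyl oxide `[CH2:4]=[O+:1][O-:7]` is a chain of three non-hydrogen atoms, with C4 at one end, O7 at the other and O1 in the middle. C4 is a methylene end, double-bonded to O1; O1 carries a positive formal charge and O7 a negative one. The alkene `CC(C)/[CH:5]=[CH:8]/[N+](=O)[O-]` supplies C5 and C8, joined by the double bond. An isopropyl group sits on C5 and a nitro group on C8, and the drawing places the two groups trans across that double bond. C4-O1 drops to a single bond, and C5-C8 drops to a single bond. The formal charges on O1 and O7 are gone on the product side. The product `CC(C)[C@@H:5]1[CH2:4][O:1][O:7][C@H:8]1[N+](=O)[O-]` is one molecule, built on a five-membered ring of three carbons and two oxygens. C5 and C8 are stereocentres in the product, each drawn with a defined configuration.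

The geometries, the harmonic frequencies and the energies all come from one level, B3LYP-D3(BJ)/def2-SVP in the gas phase; for both reaction energies the reactant side's energy is taken off the product side's: a difference between the separate, relaxed molecules of the two sides; the class is one in which two molecules become one; free energies are for ideal gases at 298.15 K, each species at 1 atm. This step's reaction energy: -67.8 kcal/mol in electronic energy, -49.7 kcal/mol in free energy; the correction is +18.1 kcal/mol. +14.4 kcal/mol is the entropy term by itself: two freely moving molecules have become one, which trades translation and rotation for vibration; the remaining +3.7 kcal/mol of the correction comes from zero-point energy and thermal enthalpy. Leaving the class aside and counting all 22,021 computed steps in which two molecules become one, none larger than 28 non-hydrogen atoms, the corrections centre on a median of +18.1 kcal/mol, with four in five between +16.1 kcal/mol and +19.7 kcal/mol; a step of an unknown class can go by this: add 18.1 kcal/mol to its electronic reaction energy, give or take 2.0 kcal/mol. The margin is too narrow for some kinds of joining, though, whose correction is only about 15 kcal/mol. Among 241 counted steps of this class the median correction is +17.9 kcal/mol; +17.2 kcal/mol to +18.6 kcal/mol holds four in five; the step told here stands inside that range. To estimate the reaction energy in free energy of a further step of this class, add 17.9 kcal/mol to its electronic reaction energy and allow 0.7 kcal/mol, that range's farthest reach from its median; what the margin covers is the correction's spread, not the error of a reaction energy. For this step the coarser estimate, -49.7 kcal/mol, meets the computed value to the tenth. By the class's rule the estimate is -67.8 kcal/mol plus 17.9 kcal/mol, or -49.9 kcal/mol: a gap of 0.2 kcal/mol to the computed -49.7 kcal/mol, inside that rule's margin of 0.7 kcal/mol; here the coarser rule comes nearer.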